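A: Start from the drawn structures. The hydroxy member is `C/[N:5]=[C:8](C)/[C:7](O)=[CH:2]\C` and the amino member is `C/[N:5]=[C:8](C)/[C:7](N)=[CH:2]\C`. In each, C2 carries a methyl group and a hydrogen, N5 carries a methyl group, and C8 carries a methyl group.

B: And the ring that closes?

A: C2-N5 forms, giving a ring of four atoms: C2, C7, C8 and N5. For the hydroxy member the whole step reads `C/[N:5]=[C:8](C)/[C:7](O)=[CH:2]\C>>C[N:5]1[C:8](C)=[C:7](O)[CH:2]1C`. In the drawing C7-C2 drops to a single bond and C7-C8 rises to a double bond. C8-N5 drops to a single bond.

B: Where does the varied group sit?

A: On C7. That atom is bonded to C2 and to C8, and it takes no part in the new bond itself. It stands next to one end of it.

B: What would one expect from that position?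

A: The forecaster reasoned that the group on C7 could act only through conjugation with the open chain. It thought that a lone pair on C7 would stabilize the open reactant, and that the amino group would do this to a greater degree. The forecaster expected part of that conjugation to be given up on the way to the ring. The amino reactant should then have the greater climb, and the hydroxy member would cross with the smaller one.

B: Then we need energies. Under which convention?

A: Throughout, energies are given in electronic energy at ωB97M-V/def2-TZVP//B3LYP-D3(BJ)/def2-SVP in the gas phase, unless something else is named, and a barrier is counted from the minimum at the reactant end of the path. Going from one member to the other, the calculation gives that the barrier in electronic energy above the minimum at the reactant end of the path at ωB97M-V/def2-TZVP//B3LYP-D3(BJ)/def2-SVP in the gas phase of the hydroxy member and that of the amino member lie 1.0 kcal/mol apart, which counts as about the same.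

B: What of the transition states themselves?

A: For how far a bond has changed, bond orders are Wiberg bond orders in the IAO basis, at B3LYP-D3(BJ)/def2-SVP. On the new bond the calculation finds that the two members are about the same in the C2-N5 distance and the share of its change in bond order that C2-N5 has made, all at the transition state. As to the place on the path, the transition state is central in both members.

B: Where does the step end?

A: At the azetine ring, and the calculation finds that the reaction energy in electronic energy between the minima at the two ends of the path at ωB97M-V/def2-TZVP//B3LYP-D3(BJ)/def2-SVP in the gas phase for the amino member, 14.5 kcal/mol, and that for the hydroxy member, 13.7 kcal/mol, are about the same.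

B: And the geometry's own level?

A: There the calculation gives a barrier for the hydroxy member of 46.4 kcal/mol in electronic energy above the minimum at the reactant end of the path at B3LYP-D3(BJ)/def2-SVP in the gas phase. Beside it stands a barrier for the amino member of 45.7 kcal/mol in electronic energy above the minimum at the reactant end of the path at B3LYP-D3(BJ)/def2-SVP in the gas phase.

B: That leaves the guess on which member crosses with the smaller climb.

A: On that point, the blind forecast that the hydroxy member would have the lower barrier does not hold: the barrier in electronic energy above the minimum at the reactant end of the path at ωB97M-V/def2-TZVP//B3LYP-D3(BJ)/def2-SVP in the gas phase for the amino member, 47.1 kcal/mol, and that for the hydroxy member, 48.1 kcal/mol, are about the same.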